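Which bonds are made and broken in `[BH3-:5][NH3+:1].FC(F)(F)c1cccc([N:4]=[CH2:8])c1>>[BH2:5][NH2:1].FC(F)(F)c1cccc([NH:4][CH3:8])c1`, and what stands at each reacting atom on the two sides?

As drawn, from left to right, this step is a transfer of two hydrogens from an amine borane to an imine.

Two bonds have to be made, H1-N4 and H5-C8, and two have to be broken, H1-N1 and B5-H5. The first reactant, `[BH3-:5][NH3+:1]`, is the amine borane. Its boron atom B5 carries a formal negative charge and three hydrogens, H5 among them. Its nitrogen atom N1 carries a formal positive charge and three hydrogens, H1 among them. The second reactant, `[CH2:8]=[N:4]c1cccc(C(F)(F)F)c1`, is the imine, a neutral molecule with a benzene ring that bears the trifluoromethyl group meta to N4. C8 is a methylene end, double-bonded to N4, and N4 carries no hydrogen. On the product side, `[BH2:5][NH2:1]` has two hydrogens on B5 and two on N1, and neither atom carries a formal charge. The other product, `[CH3:8][NH:4]c1cccc(C(F)(F)F)c1`, is a secondary amine. C8-N4 drops to a single bond. The new bond H1-N4 gives N4 its one hydrogen, and the new bond H5-C8 gives C8 a third hydrogen, which makes C8 a methyl carbon. H1 has passed from one nitrogen to another, and H5 from boron to carbon.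

The level is B3LYP-D3(BJ)/def2-SVP in the gas phase, for geometries and harmonic frequencies too; the class is one in which two molecules become two others; each reaction energy is the difference between the separate, relaxed molecules of the two sides: what the product side has, less what the reactant side has. The correction of this step is +1.3 kcal/mol: its reaction energy is -36.9 kcal/mol in electronic energy and -35.6 kcal/mol with zero-point energy. Zero-point energy is what vibrations hold even at absolute zero: the correction is the product side's zero-point energy less the reactant side's. For the 2,071 computed steps of whatever class in which two molecules become two others, the largest with 23 non-hydrogen atoms, the median correction is +1.2 kcal/mol, four in five from -0.2 kcal/mol to +1.8 kcal/mol; for a similar step of a class not counted here: add 1.2 kcal/mol to its electronic reaction energy; margin 1.4 kcal/mol. A step run backwards has the opposite correction, though, so that estimate holds only for steps like those counted. Among 127 counted steps of this class the median correction is +1.7 kcal/mol; +1.3 kcal/mol to +2.1 kcal/mol holds four in five; this step lies at the lower end of that range. The finer rule puts the reaction energy with zero-point energy of a further step of the class at its electronic reaction energy plus 1.7 kcal/mol, margin 0.4 kcal/mol (how far that range reaches from its median); such a margin covers the correction alone and says nothing of how accurate either reaction energy is. For this step the count of molecules alone leads to -35.7 kcal/mol, the calculation to -35.6 kcal/mol: a gap of 0.1 kcal/mol, inside the count's margin of 1.4 kcal/mol. Worked with the class's median, -36.9 kcal/mol plus 1.7 kcal/mol comes to -35.2 kcal/mol, 0.4 kcal/mol from the computed -35.6 kcal/mol, inside the class's margin of 0.4 kcal/mol; of the two the rule by the count of molecules lands nearer.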